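Note to self: start from the drawing. The nitrile sulfide `COC[C:6]#[N+:3][S-:2]` has a methoxymethyl group on C6: a methylene carbon bonded to C6, then the ether oxygen, then a methyl group. C6 is triple-bonded to N3, and N3 is bonded to S2. As drawn, N3 carries a formal plus charge, S2 carries a formal minus charge, and S2 has no other substituent. The partner `FC(F)(F)Oc1ccc([C:4]#[N:5])cc1` is a benzonitrile: the cyano carbon C4 sits directly on a benzene ring, N5 is the terminal cyano nitrogen with nothing else on it, and the ring carries a trifluoromethoxy group para to C4. The whole step as drawn: `COC[C:6]#[N+:3][S-:2].FC(F)(F)Oc1ccc([C:4]#[N:5])cc1>>COC[c:6]1[n:3][s:2][c:4](-c2ccc(OC(F)(F)F)cc2)[n:5]1`. As drawn, from left to right, this step is a 1,3-dipolar cycloaddition of a nitrile sulfide to a cyano group.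

One molecule of each reactant goes in, and every atom of both ends up in the one product. The reacting ends of the nitrile sulfide are C6 and S2, joined through N3. Two bonds form, both between the molecules: C6-N5 joins the nitrile sulfide carbon to the cyano nitrogen, and S2-C4 joins the sulfur to the cyano carbon. C6-N3 and N5-C4 are triple bonds in the reactants and ring bonds in the product. What is new is a neutral five-membered thiadiazole ring, with three atoms from the nitrile sulfide and two from the cyano group: N5 stands between C6 and C4, and S2 between N3 and C4. C6 bears the methoxymethyl group, and C4 bears the substituted benzene ring.

In this class two molecules meet at the saddle point; level, geometries and harmonic frequencies: B3LYP-D3(BJ)/def2-SVP; ideal gases, 298.15 K, 1 atm each; barriers count from the separated molecules. The Gibbs free energy of activation is the electronic barrier plus the changes in zero-point energy and thermal enthalpy, plus the entropy term, which is minus the temperature times the change in entropy. +13.1 kcal/mol: that is the correction of this step, whose barrier is 2.5 kcal/mol in electronic energy and 15.6 kcal/mol in free energy. At the saddle point the two partners travel and tumble as one body; the free motion that is lost shows in the entropy term, +12.6 kcal/mol by itself. Four in five corrections among 38 counted steps of this class fall between +11.8 kcal/mol and +13.9 kcal/mol; the median is +12.7 kcal/mol; the step told here lies inside that range. Adding 12.7 kcal/mol to the electronic barrier of each of these steps gave the one in free energy to within 1.2 kcal/mol in at least four cases in five: the margin to keep. On this step the rule predicts 15.2 kcal/mol, the calculation finds 15.6 kcal/mol, 0.4 kcal/mol away, inside the margin.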